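Start with what the forecaster had on the desk: the two structures, the bonds that change, the level, the medium and the question, and not one number from the calculation. You are in the same seat now. Here is the step as drawn: `C/[CH:7]=[CH:5]\Cl.N#Cc1cccc([C:4](=[O:6])[O:3][OH:2])c1>>C[C@H:7]1[C@@H:5](Cl)[O:2]1.N#Cc1cccc([C:4]([OH:6])=[O:3])c1`. As drawn, from left to right, this step is an epoxidation of an alkene by a peracid (the Prilezhaev reaction). Partner A is `C/[CH:7]=[CH:5]\Cl`, which bears C5 and C7, and partner B is `N#Cc1cccc([C:4](=[O:6])[O:3][OH:2])c1`, which bears O2, O3, C4, O6 and H2. Read the drawing with me. Partner A has a methyl group on C7 and a chlorine on C5, and those two carbons share the double bond. Partner B has a cyano group on its benzene ring. Which bonds are in play? Three form, C7-O2, C5-O2 and H2-O6, and two break, O2-O3 and O2-H2. One product holds a three-membered ring with one oxygen in it, and the other is a carboxylic acid that still bears the cyano group.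

How high should the climb be? The forecaster reasoned that the methyl group on C7 would help and the chlorine on C5 would hurt, and that the two would roughly cancel. The forecaster expected the cyano group to make O2 more electrophilic, which should ease the barrier somewhat. It concluded that these effects would balance out at one definite height above the complex of the two partners.

And where should O2 sit at the saddle point? The forecaster reasoned that C7 would be the better site for positive character, so O2 should stand closer to C5. It expected H2 to stay largely on O2, with a shortened contact to O6. The forecaster reasoned that O2-O3 would be stretched only modestly while the proton would be in mid-transit, and that the transition state would therefore be central.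

Now the energies, under one convention: energies are given in electronic energy at PBE0-D3(BJ)/def2-TZVP//B3LYP-D3(BJ)/def2-SVP in the gas phase and a barrier is counted from the complex of the two partners, unless something else is named. In the calculation, keeping the structures of the saddle point and of the minima on both sides as B3LYP-D3(BJ)/def2-SVP gave them, the barrier in electronic energy above the complex of the two partners in the gas phase is 18.1 kcal/mol at B3LYP-D3(BJ)/def2-SVP, 15.9 kcal/mol at B3LYP-D3(BJ)/6-31G(d), 27.3 kcal/mol at ωB97X-D/def2-SVP, 26.5 kcal/mol at ωB97X-D/def2-TZVP and 20.1 kcal/mol at PBE0-D3(BJ)/def2-TZVP. The blind forecast of 16.0 kcal/mol for the barrier in electronic energy above the complex of the two partners at PBE0-D3(BJ)/def2-TZVP//B3LYP-D3(BJ)/def2-SVP in the gas phase turned out 4.1 kcal/mol too low.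

What does each partner pay to reach the saddle point? The electronic distortion energy of partner B at B3LYP-D3(BJ)/def2-SVP in the gas phase, 27.9 kcal/mol, is larger than that of partner A, 2.2 kcal/mol. Set against that is an electronic interaction energy of -18.4 kcal/mol between the two distorted partners at the transition state at B3LYP-D3(BJ)/def2-SVP in the gas phase. At the far end of the path you meet a reaction energy that comes to -58.3 kcal/mol in electronic energy between the minima at the two ends of the path at PBE0-D3(BJ)/def2-TZVP//B3LYP-D3(BJ)/def2-SVP in the gas phase. Does a continuum medium move the climb? Going from the gas phase to a conductor-like polarizable continuum model of acetonitrile at B3LYP-D3(BJ)/def2-SVP, in electronic energy, lowers the barrier, counted from the separated molecules, by 1.5 kcal/mol. For the other solvent, going from the gas phase to the SMD (solvation model based on density) continuum model of toluene at B3LYP-D3(BJ)/def2-SVP, in electronic energy, moves the barrier, counted from the separated molecules, by 0.1 kcal/mol: the two values count as about the same.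

Now look inside the saddle point. Take the chlorine-bearing carbon: the optimised structure has C5-O2 at 2.20 Å at the transition state. The forecast of 2.05 Å for C5-O2 turned out 0.15 Å too short, which counts as a hit. What about the bond to C7? C7-O2 at the transition state, 1.96 Å, is shorter than C5-O2, 2.20 Å. The forecast that O2 would stand closer to C5 does not hold.

And the proton? Its contact to O6 comes out as H2-O6 at 1.64 Å at the transition state. The forecast of 1.45 Å for H2-O6 turned out 0.19 Å too short. At O2, the proton's own bond shows O2-H2 at 0.99 Å at the reactant end of the path and O2-H2 at 1.01 Å at the transition state. The oxygen-oxygen bond stands at O2-O3 at 1.42 Å at the reactant end of the path and O2-O3 at 1.84 Å at the transition state.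

How far has each bond come? One more convention applies here: bond orders are Wiberg bond orders in the IAO basis and charges are IAO charges, at B3LYP-D3(BJ)/def2-SVP. On O3 you find a charge of -0.16 e on O3 at the reactant end of the path and then a charge of -0.35 e on O3 at the transition state. O2-O3 stands at 49% of its change in bond order, and C7-O2 stands at 40% of its change in bond order. For the remaining three, C5-O2 stands at 26% of its change in bond order, H2-O6 stands at 13% of its change in bond order and O2-H2 stands at 8% of its change in bond order. On average the several forming and breaking bonds stand at 27% of their change in bond order. The blind forecast that the transition state would be central does not hold: the saddle point is early.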